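`C/[CH:2]=[CH:7]/Cl.Clc1ccc([C:9](=[O:3])[O:1][OH:5])cc1`

I start with the drawing. C2 carries a methyl group. C7 carries a chlorine. A double bond joins C2 and C7. The other partner ends in a peroxide chain: O5 holds H5 and is bound to O1. O1 sits on C9, and C9 also carries the carbonyl oxygen O3 and a benzene ring with a chlorine on it. I write the reaction down: `C/[CH:2]=[CH:7]/Cl.Clc1ccc([C:9](=[O:3])[O:1][OH:5])cc1>>C[C@H:2]1[C@H:7](Cl)[O:5]1.Clc1ccc([C:9]([OH:3])=[O:1])cc1`. As drawn, from left to right, this step is an epoxidation of an alkene by a peracid (the Prilezhaev reaction).

I list what must change. C2-O5 forms. C7-O5 forms. H5-O3 forms. O5-H5 breaks. O5-O1 breaks. Three bonds form and two break. C2-C7 drops to a single bond. C9-O3 drops to a single bond, and O1-C9 rises to a double bond.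

What would one expect from these structures? The forecaster reasoned that the methyl group on C2 would raise the nucleophilicity of the alkene slightly. It reasoned that the chlorine on C7 would largely cancel that help. The forecaster expected the chlorine on the benzene ring to make the peracid a somewhat better oxygen donor. From these effects the forecaster inferred a figure for the barrier. The forecaster reasoned that O5-O1 would stretch and break ahead of the proton shift, since the electrophilic oxygen would be drawn onto the alkene. H5 would stay on O5 until O3 became basic enough. The forecaster judged that the transition state would be early, with the carbon-oxygen bonds still long. The forecaster expected a path in two stages: peroxide cleavage and ring closure, then proton transfer.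

Now I follow the path. The level is B3LYP-D3(BJ)/def2-SVP in the gas phase, the energies are given in electronic energy and a barrier is counted from the complex of the two partners, unless something else is named. By bond order is meant the Wiberg bond order in the IAO basis.

I look at O5 and the atoms it deals with: C2, C7, H5 and O1. At 2% of the stretch of the path in which the bonds change, the electronic energy at B3LYP-D3(BJ)/def2-SVP in the gas phase is 8.0 kcal/mol above the complex of the two partners, with C2-O5 at 2.36 Å (bond order 0.05), C7-O5 at 2.52 Å (0.04), H5-O3 at 1.71 Å (0.11), O5-H5 at 1.00 Å (0.74), O5-O1 at 1.48 Å (0.91).

I want the saddle point now. Where does the transition state lie? The transition state lies at 40% of the stretch of the path in which the bonds change. The blind forecast that the transition state would be early holds: the several forming and breaking bonds have made 28% of their change in bond order at the transition state, on average: by that measure (under 40% early, over 60% late) it is early; where it lies on the way, in per cent of the stretch, is another measure.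

How high is it? The calculation finds a barrier of 28.5 kcal/mol at ωB97M-V/def2-TZVP//B3LYP-D3(BJ)/def2-SVP in the gas phase, in electronic energy, above the complex of the two partners. Right beside it stands a barrier of 18.7 kcal/mol at B3LYP-D3(BJ)/def2-SVP in the gas phase, in electronic energy, above the complex of the two partners. The blind forecast of 14.0 kcal/mol for the barrier in electronic energy above the complex of the two partners at B3LYP-D3(BJ)/def2-SVP in the gas phase came out 4.7 kcal/mol too low.

In which order do O5-O1 and O5-H5 change? The blind forecast that O5-O1 would change before O5-H5 along the path holds: along the path O5-H5 lags behind O5-O1. O5-O1 reaches half of its change at 41% of the stretch of the path in which the bonds change, and O5-H5 reaches half of its change at 81% of that stretch.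

What about the two new bonds at O5? Along the path C7-O5 lags behind C2-O5.

And the two bonds at H5? Along the path H5-O3 and O5-H5 change together. The blind forecast that the path would run in two stages does not hold: the path runs in one stage.

I stop once more, at H5, with O5-H5 and H5-O3 in view. At 73% of the stretch of the path in which the bonds change, the electronic energy at B3LYP-D3(BJ)/def2-SVP in the gas phase is 5.9 kcal/mol above the complex of the two partners, with C2-O5 at 1.61 Å (bond order 0.76), C7-O5 at 1.91 Å (0.53), H5-O3 at 1.47 Å (0.29), O5-H5 at 1.11 Å (0.57), O5-O1 at 2.14 Å (0.14).

The point at 73% of that stretch is not the path's end: its energy stands 65.0 kcal/mol above the minimum at the product end of the path. In the calculation the step has a -59.1 kcal/mol reaction energy at B3LYP-D3(BJ)/def2-SVP in the gas phase, in electronic energy, between the minima at the two ends of the path.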